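Which bonds have to be made and broken when the open chain in `CC(C)[C:2]#[N+:8][N-:9][C:4](C)=[O:5]>>CC(C)[c:2]1[o:5][c:4](C)[n:9][n:8]1` closes on itself?

As drawn, from left to right, this step is a ring closure of an N-acyl nitrile imine to a 1,3,4-oxadiazole.

One bond has to be made, C2-O5, and the drawn structures show none that breaks outright. Three others change their order: C4-O5 drops to a single bond, N9-C4 rises to a double bond, and C2-N8 drops to a double bond.

To see where these bonds lie, read the reactant, `C[C:4](=[O:5])[N-:9][N+:8]#[C:2]C(C)C`, along its chain. An isopropyl group sits on C2. C2 is joined by a triple bond to N8, which carries a formal positive charge. N8 is joined by a single bond to N9, which carries a formal negative charge and has no hydrogen on it. N9 is bonded in turn to C4, the carbonyl carbon of an acetyl group, so C4 bears a methyl group and a double bond to O5. The two formal charges cancel, and the molecule as a whole is neutral. The chain of interest runs through five atoms, C2, N8, N9, C4 and O5, and its two ends are the atoms that meet: the carbon of the triple bond and the carbonyl oxygen.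

In the product, `C[c:4]1[n:9][n:8][c:2](C(C)C)[o:5]1`, the new C2-O5 bond closes a five-membered ring of these same atoms, drawn with no formal charges. The link between the two nitrogens stays in place. C2 now bears the isopropyl group and C4 the methyl group, each as a ring carbon, and O5 stands between them.

Electronic energies in the gas phase, barriers from the reactant at its lowest located minimum; both levels on geometries from B3LYP-D3(BJ)/def2-SVP. Between M06-2X/def2-TZVP and ωB97M-V/def2-TZVP this step's barrier moves by -2.8 kcal/mol: from 6.8 kcal/mol to 4.0 kcal/mol. That move has a median of -3.2 kcal/mol in its class (97 steps computed alike) and runs from -3.4 kcal/mol to -3.1 kcal/mol in eight of ten: this step lies over the upper end of that span. The barrier at M06-2X/def2-TZVP with the class's median added came within 0.2 kcal/mol of the barrier at ωB97M-V/def2-TZVP in eight of ten or more of these steps: allow for as much on a next step of the class. For this step the sum did not come within the allowance: 3.6 kcal/mol, 0.4 kcal/mol from its barrier at ωB97M-V/def2-TZVP; without the median added the miss is 2.8 kcal/mol; this step is itself among the 97 steps counted.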